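Which bonds are made and broken in `C[S@@:8](=[O:9])[C:3](C)(CCc1ccco1)[CH3:7]>>C[S:8][OH:9].C[C:3](CCc1ccco1)=[CH2:7]`, and how high is the barrier of this step?

The step makes H7-O9 and breaks H7-C7 and C3-S8. As drawn, from left to right, this step is a sulfoxide syn elimination. The reactant, `C[S@@:8](=[O:9])[C:3](C)([CH3:7])CCc1ccco1`, has a stereocentre at S8, which carries a methyl group, O9 and C3. The sulfur-oxygen bond is drawn double here. C3 is a quaternary carbon: besides S8, it bears C7, a second methyl group and a two-carbon chain. That chain ends at a ring carbon next to the oxygen of a five-membered furan ring. C7 is a methyl carbon, and H7 is one of its three hydrogens. Two molecules result. In `C[S:8][OH:9]`, O9 bears the former H7 and is joined to S8 by a single bond. In `[CH2:7]=[C:3](C)CCc1ccco1`, C7-C3 rises to a double bond; C7 is now a methylene end, and C3 bears the remaining methyl group and the chain.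

Both barriers are electronic energies in the gas phase, counted from the reactant at its lowest located minimum, on geometries from B3LYP-D3(BJ)/def2-SVP. At M06-2X/def2-TZVP this step's barrier is 33.0 kcal/mol, at ωB97M-V/def2-TZVP 34.3 kcal/mol: a move by +1.3 kcal/mol. Computed alike, 121 steps of its class show a median move of +1.5 kcal/mol; eight of ten are found in the span from +1.0 kcal/mol to +1.8 kcal/mol: this step lies inside that span. The ωB97M-V/def2-TZVP barrier of a next step computed alike is estimated from its M06-2X/def2-TZVP barrier by adding the class's median, and 0.5 kcal/mol is the allowance: no fewer than eight of ten counted steps lay within the allowance. With no median added, this step's two barriers, 33.0 kcal/mol and 34.3 kcal/mol, are 1.3 kcal/mol apart; after the median is added the sum, 34.5 kcal/mol, stands 0.2 kcal/mol away, within the allowance. The 121 steps counted include this step.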